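How high is the barrier when `CCOC(=O)[CH2:8][c:5]1[n:7][o:2][c:6](=O)[o:1]1` loses carbon dioxide, and what does the transition state look like?

Start with what the forecaster could see, and what it could not. It had the drawn molecules and the list of bonds that change, and it had no number from the calculation. You can read the same things off the structures. The reactant holds a five-membered ring. That ring runs from C5 through N7, O2, C6 and O1 and back to C5. C8 is a methylene carbon that carries the ester group and stands on C5. One bond forms and three break: C8-N7 forms, while C8-C5, N7-O2 and C6-O1 break. C5-O1 and O2-C6 each rise to a double bond. O2 leaves with C6 as `O=C=O`, and C5 stays with N7 and O1 in `CCOC(=O)CN=C=O`.

The forecaster reasoned that the weak N7-O2 bond would make the step feasible. The forecaster pictured N7 growing electron-deficient during that stretch and C8 sliding across to it. The forecaster argued that an alkyl group should migrate less readily than an aryl group, and that the ester on C8 should lower the nucleophilicity of the migrating carbon. It expected a barrier somewhat above that of an aryl-substituted ring. For the transition state, the forecaster pictured N7-O2 already stretched and the new C8-N7 bond still long. The forecaster reasoned that a strongly exothermic fragmentation should have a transition state neither very early nor very late. The forecaster concluded that this transition state would be central.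

Now to the calculation, beginning with the energy. What follows is enthalpy at M06-2X/def2-TZVP on geometries from B3LYP-D3(BJ)/def2-SVP in the gas phase wherever nothing else is named, with each barrier counted from the minimum at the reactant end of the path. For this step the calculation gives a 44.3 kcal/mol barrier in enthalpy above the minimum at the reactant end of the path at M06-2X/def2-TZVP//B3LYP-D3(BJ)/def2-SVP in the gas phase. The blind forecast of 32.0 kcal/mol for the barrier in enthalpy above the minimum at the reactant end of the path at M06-2X/def2-TZVP//B3LYP-D3(BJ)/def2-SVP in the gas phase came out 12.3 kcal/mol too low. The overall change comes with a reaction energy in enthalpy between the minima at the two ends of the path at M06-2X/def2-TZVP//B3LYP-D3(BJ)/def2-SVP in the gas phase that comes to -42.9 kcal/mol.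

Turn to the geometry, and take the nitrogen-oxygen bond. It has N7-O2 at 1.41 Å at the reactant end of the path and N7-O2 at 1.92 Å at the transition state. The forecast of 1.85 Å for N7-O2 came out 0.07 Å too short, which counts as a hit. Next comes the bond that forms, with C8-N7 at 1.43 Å at the product end of the path and C8-N7 at 2.20 Å at the transition state. The forecast of 2.15 Å for C8-N7 came out 0.05 Å too short, which counts as a hit. In the ring, the bond that gives up the carbon dioxide has C6-O1 at 1.39 Å at the reactant end of the path and C6-O1 at 2.25 Å at the transition state. Outside the ring, the bond that C8 gives up has C8-C5 at 1.48 Å at the reactant end of the path and C8-C5 at 1.56 Å at the transition state.

The motion across the barrier can be read from the transition state, which has a single imaginary frequency of 373i cm-1. Of the stretching of the four forming and breaking bonds in the imaginary mode, N7-O2 makes up 47%. In the same mode, C6-O1 has its own part: of the stretching of the four forming and breaking bonds in the imaginary mode, C6-O1 makes up 36%.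

What remains is the look of the transition state. For this we need the electronic description: the bond orders are of Wiberg's kind, in the IAO basis and the charges are IAO charges, at B3LYP-D3(BJ)/def2-SVP. Among the atoms, the ring oxygen that stays on C5 has O1 with a charge of -0.30 e at the reactant end of the path and O1 with a charge of -0.48 e at the transition state. The three bonds that break stand at N7-O2 with a bond order of 0.35, C6-O1 with a bond order of 0.14 and C8-C5 with a bond order of 0.82. The bond that forms has C8-N7 with a bond order of 0.14. As for the course of the change, along the path the bonds change in one stage. N7-O2 has covered 65% of the way to its product bond order at the transition state, and C6-O1 has covered 85% of the way to its product bond order. C8-N7 has covered 13% of the way to its product bond order, and C8-C5 has covered 19% of the way to its product bond order. The four forming and breaking bonds have made 46% of their change in bond order on average. The blind forecast that the transition state would be central holds: this is a central transition state.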